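The groups flanking a bond between two aromatic rings are the first thing to read in a drawing, and here two such bonds are set side by side. The first molecule is `c12[n:2]([N:4]=C(c3ccc(cc3)SC)CS1)[c:6](-[c:1]1[c:3](c(Cl)cc([cH:5]1)Cl)Cl)[n:7]n2`, compound P, with C6-C1 as its moving bond, and the second is `N1C(N(c2c(Cl)cccc2Cl)c2[c:10]([c:14]([n:12]c(n2)NCCOC)-[c:13]2[c:15]([Cl:11])cc(Cl)c[cH:9]2)C1)=O`, compound Q, with C13-C14 as its moving bond. In each the step is a turn about the bond between two aromatic rings, by way of the flat form. Each axis joins a chlorinated benzene ring to a nitrogen heterocycle that carries a second, fused ring. A neural network potential named OrbMol v2 produced energies and structures. Next to the axis of compound P, N2 belongs to a fused ring, N7 is bare, C3 bears a chlorine and C5 bears a hydrogen. Next to the axis of compound Q, C9 bears a hydrogen, C15 bears a chlorine, N12 is bare and C10 belongs to a fused ring. The heterocycles are built differently. In compound P the ring holding C6 is five-membered with three nitrogens, and its fusion atom N2 is bonded to N4 of a six-membered ring that also holds a sulfur. In compound Q the ring holding C14 is six-membered with two nitrogens, and its fusion atom C10 is a carbon bonded to a methylene group of a six-membered cyclic urea. The benzene rings differ as well: compound P carries three chlorines, one of them on the carbon beside C3, whereas compound Q carries two, and the carbon beside C15 bears a hydrogen. Going through the plane brings N2 of compound P past C5 and N7 past C3. Going through the plane brings C15 of compound Q past N12 and C9 past C10. The pairing is common to both molecules: the chlorine-bearing edge of the benzene ring meets the bare nitrogen. The angle between the two ring planes of compound P is about 65° in the first minimum, 3° in the transition state and about 60° in the second minimum. On the edge where N2 of compound P faces C5, the closest contact at the saddle point is N4···H5 at 2.10 Å. Numbers mean gas-phase electronic energy, counted from the starting form. The rotation of the first molecule costs a 4.3 kcal/mol barrier for compound P. Each barrier comes from one starting conformer only. The end minus the start of compound P is 0.2 kcal/mol, too little to call one the lower. At the transition state the twist about C13-C14 of compound Q comes to 4°; it is about 70° in the first minimum and about 70° in the second minimum. On the edge where C15 of compound Q faces N12, the closest contact at the saddle point is Cl11···N12 at 2.79 Å. The second molecule requires a climb of 14.3 kcal/mol to the saddle point for compound Q. The end of compound Q lies at 0.3 kcal/mol against the start, which counts as level. The potential stands in for ωB97M-V in def2-TZVPD. The route traced here carries each pair of rings through the plane with the edges paired as described. Each molecule has a single located saddle point here, and more may exist. The contact named for compound P joins a nitrogen to a hydrogen, and the one named for compound Q joins a chlorine to a nitrogen. From compound P to compound Q the barrier goes up by 10.0 kcal/mol. The sulfur-bearing ring and its methylthiophenyl group belong to compound P alone, and the methoxyethylamino chain and the dichlorophenyl group on the urea nitrogen belong to compound Q alone. These molecules differ in more than the groups beside the axis.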